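How far along its path does the saddle point of the step drawn here lie, how does that go with the reaction energy, and does this step go with its class?

In the reactant `C1CCC([C@H:1]2O[CH2:8][CH:7]=[CH:4]2)C1`, C1 carries a cyclopentyl group, the hydrogen H1 and the ring oxygen, and it is also bonded to C4. C8 carries H8 and a further hydrogen, and it is bonded to the ring oxygen and to C7. C4 and C7 are the two carbons of the ring's double bond, and each of them bears one hydrogen and no other group. The cyclopentyl group therefore stands on C1 alone, next to C4 and the ring oxygen, while C8 bears no carbon substituent. C1 and C8 are linked through the ring oxygen on one side and through C4 and C7 on the other. On the right of the arrow stand `C1CCC([c:1]2o[cH:8][cH:7][cH:4]2)C1`, a furan with the cyclopentyl group still on C1, and `[H][H]`, dihydrogen.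

The step drawn here, read from left to right, is a loss of dihydrogen from a five-membered ring (a 1,4-elimination across the ring).

The reactant's ring is a dihydrofuran of four carbons and one oxygen, with one carbon-carbon double bond. The furan has the same five ring atoms, and written with localised bonds it has two carbon-carbon double bonds. Reading the labels from one side of the arrow to the other gives the changes at hydrogen: H1-C1 breaks, C8-H8 breaks, and the new bond H1-H8 forms in the same step. Each of the two ring carbons involved keeps its bond to the ring oxygen, and C8 keeps its further hydrogen. C1 is a stereocentre in the reactant and bears no hydrogen in the furan. The carbon skeleton of the ring is rewritten as well: C1-C4 rises to a double bond, C7-C8 rises to a double bond, and C4-C7 drops to a single bond. The bonds of the cyclopentyl group stay as drawn, and its link to C1 remains in the furan.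

Energies are electronic, at B3LYP-D3(BJ)/def2-SVP in the gas phase, counted from the minimum at the reactant end of the path; how far a bond has come means the share made of its change in Wiberg bond order between the path's two ends.

The barrier comes to 50.3 kcal/mol, the reaction energy to +10.5 kcal/mol.

At the saddle point H1-H8 measures 1.06 Å (bond order 0.42), H1-C1 measures 1.52 Å (bond order 0.45) and C8-H8 measures 1.49 Å (bond order 0.47).

The 128 steps of its class, computed alike, have a median of 47% for how far the three forming and breaking bonds have come at the saddle point, and eight of ten lie between 45% and 55%; here it is 47% on the mean: this step lies inside that span.

Up to a reaction energy of +10.1 kcal/mol, their median, these steps make up the less uphill half, with saddle points at a median of 45%; the other half at 48%: in this class the bonds have come less far at the saddle points of the less uphill steps; this step is of the more uphill half.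

From class to class: of the 87 classes computed alike, the third whose median reaction energies are the most downhill (-107.9 kcal/mol to -31.5 kcal/mol) has its classes' saddle points at a median of 27%, the middle third 39%, the third at the uphill end (-9.5 kcal/mol to +39.7 kcal/mol) 51%; this step's class, at +10.1 kcal/mol, is of the last third; for related steps textbooks know this direction, the more downhill the earlier the saddle point, as the Hammond postulate.

On a next step of this step's class allow for 8 points to either side of the class's median: eight of ten or more of its steps lie within that; less far the less uphill that next step is.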